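`CC(=O)O/[CH:2]=[CH:6]/[CH:8]=[CH2:3].C[C:7](c1ccco1)=[S:5]`

Notes for later, on what "the barrier" means for one saddle point.

The ring where the bonds change has six atoms: C2, C6, C8 and C3 from the chain, C7 and S5 from the thiocarbonyl partner. The reaction as drawn: `CC(=O)O/[CH:2]=[CH:6]/[CH:8]=[CH2:3].C[C:7](c1ccco1)=[S:5]>>CC(=O)O[C@H:2]1[CH:6]=[CH:8][CH2:3][C@:7](C)(c2ccco2)[S:5]1`. Left of the arrow stand the diene `[CH2:3]=[CH:8]/[CH:6]=[CH:2]/OC(C)=O`, with the acetate oxygen on C2 and a methylene end at C3, and the thiocarbonyl compound `C[C:7](=[S:5])c1ccco1`, whose C7 carries a methyl group and the furan ring. Right of the arrow stands `CC(=O)O[C@H]1C=CC[C@](C)(c2ccco2)S1`, a six-membered ring with one sulfur in it.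

Reading across: C3-C7 forms and C2-S5 forms, two new bonds that close the ring. C7-S5 drops to a single bond. C6-C2 and C3-C8 each drop to a single bond, and C8-C6 rises to a double bond. C2 is now bonded to the acetate oxygen and to S5, and C7 is bonded to S5, C3, the methyl group and the furan ring. The transition state on this path is exo.

As drawn, from left to right, this step is a hetero-Diels-Alder reaction of a diene with a thiocarbonyl compound.

That much comes from the drawings. What is open? How high is the barrier? From which starting point is it counted? What do other levels of theory give on the same geometries? Where does the step end up in energy?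

One convention for everything below: what follows is electronic energy at ωB97M-V/def2-TZVP on geometries from B3LYP-D3(BJ)/def2-SVP in the gas phase, with each barrier counted from the separated molecules, wherever nothing else is named. The step faces a barrier of 13.1 kcal/mol at ωB97M-V/def2-TZVP//B3LYP-D3(BJ)/def2-SVP in the gas phase, in electronic energy, above the separated molecules.

Two partners can start as separated molecules or as the complex that they form, and the complex is a starting point of its own. Counted from there, the step has a barrier of 18.3 kcal/mol at ωB97M-V/def2-TZVP//B3LYP-D3(BJ)/def2-SVP in the gas phase, in electronic energy, above the complex of the two partners. How far apart do the two zeros lie at the level that produced the geometries?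

Counted from the complex of the two partners the barrier in electronic energy at B3LYP-D3(BJ)/def2-SVP in the gas phase is 7.4 kcal/mol higher than counted from the separated molecules. Keep basis-set superposition in mind: with a double-zeta basis, partners that sit close use each other's basis functions, so the complex and the saddle point both come out a few kcal/mol too low relative to the separated molecules.

Now the level of theory. The structures stay as they are, and the energy evaluation changes. What does each method give? Side by side, on the geometries optimised at B3LYP-D3(BJ)/def2-SVP, the saddle point's and those of the minima on both sides, the barrier in electronic energy above the separated molecules in the gas phase comes to 7.5 kcal/mol at B3LYP-D3(BJ)/def2-SVP, 12.6 kcal/mol at M06-2X/def2-TZVP, 14.4 kcal/mol at ωB97X-D/6-311+G(d,p), 12.1 kcal/mol at ωB97X-D/def2-SVP and 13.1 kcal/mol at ωB97M-V/def2-TZVP.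

Now the shifts, one at a time. With B3LYP-D3(BJ)/def2-SVP as the reference, M06-2X/def2-TZVP//B3LYP-D3(BJ)/def2-SVP gives a barrier, counted from the separated molecules, that is 5.1 kcal/mol higher, in electronic energy in the gas phase. Next, with B3LYP-D3(BJ)/def2-SVP as the reference, ωB97X-D/6-311+G(d,p)//B3LYP-D3(BJ)/def2-SVP gives a barrier, counted from the separated molecules, that is 6.9 kcal/mol higher, in electronic energy in the gas phase. And for the third, with B3LYP-D3(BJ)/def2-SVP as the reference, ωB97X-D/def2-SVP//B3LYP-D3(BJ)/def2-SVP gives a barrier, counted from the separated molecules, that is 4.6 kcal/mol higher, in electronic energy in the gas phase.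

Last question: where does the step lead?

The step has a -24.2 kcal/mol reaction energy at ωB97M-V/def2-TZVP//B3LYP-D3(BJ)/def2-SVP in the gas phase, in electronic energy, between the minima at the two ends of the path. The path shows a -15.7 kcal/mol reaction energy at B3LYP-D3(BJ)/def2-SVP in the gas phase, in electronic energy, between the minima at the two ends of the path.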